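The forecaster pictured two ketenes closing a four-membered ring across their carbon-carbon double bonds, with the two carbonyl groups set across from each other. The step drawn here, read from left to right, is a [2+2] cycloaddition of two ketenes to a cyclobutane-1,3-dione. Partner A is `C[CH:9]=[C:2]=O`, which bears C2 and C9, and partner B is `O=[C:8]=[CH:1]Cl`, which bears C1 and C8.

The drawn structures settle the connectivity. C9 bears the methyl group and C1 bears the chlorine, while C2 and C8 are the carbonyl carbons. The two new bonds are C9-C8 and C2-C1, and each joins a carbonyl carbon to a carbon that carries a substituent. In the product both carbonyl groups remain, and the ring holds four carbons.

The forecaster expected one ketene's end carbon to attack the carbonyl carbon of the other, with the second bond trailing. The forecaster reasoned that the methyl group would push electron density onto C9, and it expected C9 to be the better nucleophile of the two end carbons. It reasoned that the chlorine would withdraw density inductively, and it judged C8 to be the more electrophilic carbonyl carbon. The forecaster expected C9 to attack C8 first, with that bond far advanced at the transition state. C2-C1 should stay long there, and its closure should come only after the saddle point. The forecaster reasoned that both ketenes would have to twist out of their planar arrangement on the way to the barrier. It expected the pairing of a methyl group with a chlorine to lower that barrier somewhat. The forecaster concluded that the transition state would be central, with one bond largely formed and the other hardly begun.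

The geometry of the saddle point is the place to begin. The calculation places C9-C8 at 1.54 Å at the product end of the path and C9-C8 at 1.72 Å at the transition state. The forecast of 2.00 Å for C9-C8 was 0.28 Å too long. The optimised structures have C2-C1 at 1.55 Å at the product end of the path and C2-C1 at 2.70 Å at the transition state. The forecast of 2.55 Å for C2-C1 was 0.15 Å too short, which counts as a hit.

Beside the lengths stands a second measure, and by bond order is meant the Wiberg bond order in the IAO basis, by charge the IAO charge, at B3LYP-D3(BJ)/def2-SVP. The saddle point carries C9-C8 with a bond order of 0.64 at the transition state and C2-C1 with a bond order of 0.12. The two carbon-carbon bonds already present in the ketenes appear as C9-C2 with a bond order of 1.24 and C1-C8 with a bond order of 1.44. C9-C8 stands at 69% of its change in bond order, and C2-C1 stands at 13% of its change in bond order. For the pair, the two forming bonds have made 41% of their change in bond order on average, and the computed structure has a synchronicity of 0.32 at the transition state. The blind forecast that the transition state would be central holds: the saddle point is central. Along the path C9-C8 changes before C2-C1, and the path has a single stage.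

The charges can be read along the same path, from C9 with a charge of -0.34 e at the reactant end of the path to C9 with a charge of -0.22 e at the transition state. The same comparison on the carbonyl carbon of partner B gives C8 with a charge of 0.42 e at the reactant end of the path and C8 with a charge of 0.30 e at the transition state. Among the frontier orbitals of the separated molecules, the gap from the HOMO of partner A to the LUMO of partner B at B3LYP-D3(BJ)/def2-SVP, 4.1 eV, is smaller than the gap from the HOMO of partner B to the LUMO of partner A at B3LYP-D3(BJ)/def2-SVP, 5.6 eV.

The energies come last, and their convention needs stating: the level is ωB97M-V/def2-TZVP//B3LYP-D3(BJ)/def2-SVP in the gas phase and the energies are given in electronic energy, unless something else is named; a barrier is counted from the separated molecules. The two molecules pay for reaching their saddle-point shapes, and the electronic distortion energy of partner B at B3LYP-D3(BJ)/def2-SVP in the gas phase, 26.4 kcal/mol, is larger than that of partner A, 10.8 kcal/mol. Against that cost the calculation sets an electronic interaction energy of -29.4 kcal/mol between the two distorted partners at the transition state at B3LYP-D3(BJ)/def2-SVP in the gas phase. The 10.8 kcal/mol of electronic energy to distort partner A, the 26.4 kcal/mol of electronic energy to distort partner B and the electronic interaction energy of -29.4 kcal/mol between them add up to the barrier of 7.8 kcal/mol in electronic energy above the separated molecules at B3LYP-D3(BJ)/def2-SVP in the gas phase. Over the whole step, the calculation arrives at a reaction energy in electronic energy between the separate, relaxed molecules of the two sides at ωB97M-V/def2-TZVP//B3LYP-D3(BJ)/def2-SVP in the gas phase that comes to -31.4 kcal/mol. For the climb to the saddle point, the computed profile has a barrier of 11.4 kcal/mol in electronic energy above the separated molecules at ωB97M-V/def2-TZVP//B3LYP-D3(BJ)/def2-SVP in the gas phase. The blind forecast of 27.0 kcal/mol for the barrier in electronic energy above the separated molecules at ωB97M-V/def2-TZVP//B3LYP-D3(BJ)/def2-SVP in the gas phase was 15.6 kcal/mol too high.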